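Bonds to make and break in `COC(=O)[C@:3]12[C@@H](OC(C)=O)C[C@H:9]([CH:4]=[CH:2]1)[O:1][C:8]2=O>>COC(=O)[C:3]1=[CH:2][CH:4]=[CH:9]C[C@@H]1OC(C)=O.O=[C:8]=[O:1]`: C3-C8 and C9-O1 break, and no pair of atoms that is unbonded on the left gets a bond on the right. The step drawn here, read from left to right, is a retro-Diels-Alder loss of carbon dioxide from the bicyclic adduct of a 2-pyrone and an alkene.

Left side: one molecule, bicyclic, with C3 and C9 as its bridgeheads. Three bridges of two atoms each run between them: C2 and C4 with their double bond; the lactone link of C8 and O1; and an all-carbon pair, one a methylene, the other bearing an acetoxy group. C3 carries a methyl ester as well as the lactone carbonyl carbon C8. C9 carries one hydrogen as well as the lactone oxygen O1. Both bridgeheads are stereocentres as drawn.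

Right side: two molecules. The small one is carbon dioxide, built from C8, O1 and the lactone's carbonyl oxygen. O1-C8 rises to a double bond, which gives C8 two double bonds to oxygen. The large one is a six-membered carbocycle, a cyclohexadiene, left behind when the lactone bridge goes. C3-C2 rises to a double bond, and C4-C9 rises to a double bond. C2-C4, drawn double on the left, drops to a single bond and links the two new double bonds into a conjugated diene. C3 is one end of that diene and bears the methyl ester; C9 is the other end and bears its hydrogen. Neither C3 nor C9 is a stereocentre on the right.

For both reaction energies the reactant side's energy is taken off the product side's: a difference between the separate, relaxed molecules of the two sides; the geometries, the harmonic frequencies and the energies all come from one level, B3LYP-D3(BJ)/def2-SVP in the gas phase; in this class one molecule becomes two; each species counts as an ideal gas at 1 atm, 298.15 K. This step's reaction energy is -9.2 kcal/mol in electronic energy and -25.4 kcal/mol in free energy: a correction of -16.2 kcal/mol. One molecule ends as two, so vibration has turned into free motion: the entropy term alone comes to -14.4 kcal/mol; zero-point energy and thermal enthalpy make up the other -1.8 kcal/mol of the correction. Across all classes, over 8,144 computed steps in which one molecule becomes two (none larger than 24 non-hydrogen atoms), the correction has a median of -15.1 kcal/mol, and four in five lie between -17.1 kcal/mol and -13.3 kcal/mol; for a step whose class is not counted, that gives: electronic reaction energy less 15.1 kcal/mol, margin 2.0 kcal/mol. The margin is too narrow for some kinds of splitting, though, which take off about 18 kcal/mol. Within the class, over 384 counted steps, the correction has its median at -15.2 kcal/mol; -15.6 kcal/mol to -14.8 kcal/mol holds four of five; this step's own correction lies under that range. On a further step of the class the estimate of the reaction energy in free energy is its electronic reaction energy less 15.2 kcal/mol, give or take 0.4 kcal/mol (how far that range reaches from its median); neither margin says how accurate a reaction energy is at this level: each measures the spread of the correction. For this step the count of molecules alone leads to -24.3 kcal/mol, the calculation to -25.4 kcal/mol: a gap of 1.1 kcal/mol, inside the count's margin of 2.0 kcal/mol. Worked with the class's median, -9.2 kcal/mol less 15.2 kcal/mol comes to -24.4 kcal/mol, 1.0 kcal/mol from the computed -25.4 kcal/mol, outside the class's margin of 0.4 kcal/mol; on this step the class's rule is the closer of the two.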